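`COC(=O)[CH:3]=[N+:2]=[N-:1].COC(=O)C[C:7]#[CH:9]`

Start with what sits on the reacting atoms. C3, the diazo carbon, carries one hydrogen and an ester group, and N2 and N1 run on from it as the diazo unit. On the alkyne, C9 is the terminal carbon with its hydrogen, while C7 carries a methylene group that leads to a second ester group. You are looking at `COC(=O)[CH:3]=[N+:2]=[N-:1].COC(=O)C[C:7]#[CH:9]>>COC(=O)C[C:7]1=[CH:9][N:1]=[N:2][C@@H:3]1C(=O)OC`.

The step drawn here, read from left to right, is a 1,3-dipolar cycloaddition of a diazo compound to an alkyne.

Two bonds form, C3-C7 and N1-C9. The product is a five-membered ring, and C3 keeps its hydrogen and its ester group.

How high a barrier should you expect from these structures alone? The forecaster reasoned that conjugation with the ester would stabilise the dipole. It thought this would add to the cost of bending the linear diazo unit and of turning two pi systems into sigma bonds. The forecaster expected the forming ring to repay some of that through delocalisation.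

And the energy of the whole step? The forecaster expected a strongly exothermic step because two pi bonds would be traded for two sigma bonds. It reasoned that the conjugated five-membered ring would add to this. It thought that the saturated carbon at C3 would hold back part of the stabilisation. It also reasoned that electronic energy without zero-point correction would make the release look large.

Now for the calculation. What follows is electronic energy at ωB97M-V/def2-TZVP on geometries from B3LYP-D3(BJ)/def2-SVP in the gas phase, with each barrier counted from the separated molecules, wherever nothing else is named. The climb to the saddle point is a barrier of 16.8 kcal/mol in electronic energy above the separated molecules at ωB97M-V/def2-TZVP//B3LYP-D3(BJ)/def2-SVP in the gas phase. The blind forecast of 22.0 kcal/mol for the barrier in electronic energy above the separated molecules at ωB97M-V/def2-TZVP//B3LYP-D3(BJ)/def2-SVP in the gas phase was 5.2 kcal/mol too high.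

From where else can you count? The two partners also form a complex, and that minimum gives a barrier of 24.7 kcal/mol in electronic energy above the complex of the two partners at ωB97M-V/def2-TZVP//B3LYP-D3(BJ)/def2-SVP in the gas phase. The two zeros can also be compared on the level of the geometries: counted from the complex of the two partners the barrier in electronic energy at B3LYP-D3(BJ)/def2-SVP in the gas phase is 10.5 kcal/mol higher than counted from the separated molecules. One caution: in a basis of this size each partner borrows the other's basis functions once the two are close, which lowers the complex and the transition state by a few kcal/mol against the separated molecules (basis-set superposition).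

What happens if you keep the geometries and change the level? On the geometries optimised at B3LYP-D3(BJ)/def2-SVP, the saddle point's and those of the minima on both sides, the barrier in electronic energy above the separated molecules in the gas phase comes to 11.6 kcal/mol at B3LYP-D3(BJ)/def2-SVP, 16.2 kcal/mol at B3LYP-D3(BJ)/def2-TZVP, 14.0 kcal/mol at M06-2X/6-31G(d), 17.9 kcal/mol at ωB97X-D/6-311+G(d,p) and 16.8 kcal/mol at ωB97M-V/def2-TZVP. Begin with the functional kept and the basis changed: from B3LYP-D3(BJ)/def2-SVP to B3LYP-D3(BJ)/def2-TZVP//B3LYP-D3(BJ)/def2-SVP the barrier, counted from the separated molecules, rises by 4.6 kcal/mol; both barriers are in electronic energy in the gas phase. Now change the functional as well: from B3LYP-D3(BJ)/def2-SVP to M06-2X/6-31G(d)//B3LYP-D3(BJ)/def2-SVP the barrier, counted from the separated molecules, rises by 2.4 kcal/mol; both barriers are in electronic energy in the gas phase. One further pairing remains: from B3LYP-D3(BJ)/def2-SVP to ωB97X-D/6-311+G(d,p)//B3LYP-D3(BJ)/def2-SVP the barrier, counted from the separated molecules, rises by 6.3 kcal/mol; both barriers are in electronic energy in the gas phase.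

Where does the step lead? The geometries' own level gives a reaction energy that comes to -38.5 kcal/mol in electronic energy between the minima at the two ends of the path at B3LYP-D3(BJ)/def2-SVP in the gas phase. The path has a reaction energy that comes to -42.6 kcal/mol in electronic energy between the minima at the two ends of the path at ωB97M-V/def2-TZVP//B3LYP-D3(BJ)/def2-SVP in the gas phase. The calculation also reports a reaction energy that comes to -51.8 kcal/mol in electronic energy between the separate, relaxed molecules of the two sides at ωB97M-V/def2-TZVP//B3LYP-D3(BJ)/def2-SVP in the gas phase. The blind forecast of -42.0 kcal/mol for the reaction energy in electronic energy between the separate, relaxed molecules of the two sides at ωB97M-V/def2-TZVP//B3LYP-D3(BJ)/def2-SVP in the gas phase was 9.8 kcal/mol too high.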